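Start with what hangs on the reacting carbons of `C/[CH:5]=[CH:7]/[CH2:9][CH2:8]/[CH:6]=[CH:1]/c1ccccn1`. C5 carries a methyl group and is double-bonded to C7. C1 carries a pyridyl ring, joined through the carbon next to the ring nitrogen, and is double-bonded to C6. Between the two alkenes sit two plain methylene carbons, C9 and C8, joined by a single bond. The product is `C[C@@H:5]([CH:7]=[CH2:9])[C@@H:1](c1ccccn1)[CH:6]=[CH2:8]`. To get there, C5-C1 forms and C9-C8 breaks. C7-C9 rises to a double bond and so does C8-C6. C5-C7 drops to a single bond, and C6-C1 drops to a single bond as well. The six reacting atoms make a ring of six at the transition state, in the chair shape. Both C5 and C1 end up as stereocentres, and both alkenes of the product are terminal vinyl groups.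

What would one expect from the drawing alone? The forecaster reasoned that this is a pericyclic shift through a cyclic transition state and that it should run in one stage. It thought that the pyridyl ring would go out of conjugation with the alkene and that the step should therefore have little driving force to bring the barrier down. The forecaster argued that the pyridyl group could ease bond making at C1, while the methyl group on C5 would add some cost there. The forecaster concluded that the barrier should be the ordinary one for a substituted aliphatic rearrangement of this kind. Because the new bond joins two substituted carbons and the bond to be lost joins two unsubstituted ones, the forecaster expected C9-C8 to change before C5-C1. The transition state was expected to be central.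

Now the path itself, with two conventions stated at the outset. For the energies, the level is B3LYP-D3(BJ)/def2-SVP in the gas phase and the energies are given in electronic energy, unless something else is named; a barrier is counted from the minimum at the reactant end of the path. For the bonds, the charges are IAO charges and the bond orders are of Wiberg's kind, in the IAO basis.

Look at the two ends of the chain and at the methylene link near the reactant end: at 3% of the stretch of the path in which the bonds change the electronic energy at B3LYP-D3(BJ)/def2-SVP in the gas phase is 10.7 kcal/mol above the minimum at the reactant end of the path, with C5-C1 at 2.57 Å (bond order 0.05), C9-C8 at 1.63 Å (0.92). The next thing to ask is how high the top of the path stands. The saddle point gives a barrier of 33.1 kcal/mol in electronic energy above the minimum at the reactant end of the path at B3LYP-D3(BJ)/def2-SVP in the gas phase. A single-point energy on the same geometry yields a barrier of 38.8 kcal/mol in electronic energy above the minimum at the reactant end of the path at ωB97M-V/def2-TZVP//B3LYP-D3(BJ)/def2-SVP in the gas phase. On the height, the blind forecast of 33.0 kcal/mol for the barrier in electronic energy above the minimum at the reactant end of the path at B3LYP-D3(BJ)/def2-SVP in the gas phase lies 0.1 kcal/mol under the calculated value and counts as a hit.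

Where on the path does that top lie? The transition state comes at 51% of the stretch of the path in which the bonds change. The blind forecast that the transition state would be central holds: judged by how far the bond changes have come, the transition state is central.

Then the question of sequence for the two sigma bonds. In the calculation, C9-C8 reaches half of its change at 42% of the stretch of the path in which the bonds change, and C5-C1 reaches half of its change at 56% of that stretch. As to which goes when, the blind forecast that C9-C8 would change before C5-C1 along the path has the numbers leaning in its favour: they put C9-C8 ahead, though not by enough on every measure for a firm call.

Concerning the profile as a whole, the forecast that the path would run in one stage holds: the path has a single stage.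

Finally, look at the same two distances near the product end, where C5 and C1 are the stereocentres of the drawing and C9 and C8 are vinyl ends: at 99% of the stretch of the path in which the bonds change the electronic energy at B3LYP-D3(BJ)/def2-SVP in the gas phase is 16.1 kcal/mol above the minimum at the reactant end of the path, with C5-C1 at 1.63 Å (bond order 0.89), C9-C8 at 2.71 Å (0.04).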